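The reacting atoms carry an oxazole ring, a hydrogen, a methylene group's two hydrogens and an exocyclic carbonyl oxygen: `O=[C:8]1[CH2:5][C@@H:4](c2ncco2)[O:1]1>>O=[C:8]=[CH2:5].c1coc([CH:4]=[O:1])n1`. As drawn, from left to right, this step is a [2+2] cycloreversion of a beta-lactone to a ketene and a carbonyl compound.

The reactant `O=[C:8]1[CH2:5][C@@H:4](c2ncco2)[O:1]1` is built on a four-membered lactone ring with one substituent. The ring runs from the ring oxygen O1 to the carbonyl carbon C8, on to the methylene carbon C5, on to the methine carbon C4, and back to O1. C8 bears the exocyclic carbonyl oxygen and carries no hydrogen. C5 bears two hydrogens and no other group. C4 bears one hydrogen and the oxazole ring, and it is the one stereocentre of the reactant. The oxazole is a five-membered ring of three carbons, one nitrogen and one oxygen, attached to C4 through the carbon that lies between its nitrogen and its oxygen. None of its atoms carries a label, and none of its bonds is among those that change.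

Two bonds of the lactone ring break, C5-C4 and O1-C8, and these are opposite edges of the ring. This divides the reactant into a two-carbon fragment, C8 and C5 with the carbonyl oxygen, and a fragment holding C4, O1 and the oxazole ring. The two remaining ring bonds each rise to a double bond: C5-C8 in the ketene `[CH2:5]=[C:8]=O`, whose C8 now bears two double bonds, one to C5 and one to the carbonyl oxygen, and C4-O1 in the aldehyde `[O:1]=[CH:4]c1ncco1`, whose C4 still bears its hydrogen and the oxazole ring. The aldehyde has no stereocentre.

B3LYP-D3(BJ)/def2-SVP, gas phase, for energies, geometries and harmonic frequencies alike; in this class one molecule passes through the saddle point, and both barriers count from the reactant at its lowest located minimum. The energy that vibrations keep at absolute zero, the zero-point energy, differs between starting point and saddle point: that difference is added. 52.3 kcal/mol in electronic energy, 49.1 kcal/mol with zero-point energy: a correction of -3.2 kcal/mol. In the 166 reactions counted for this class the median correction is -3.0 kcal/mol, four in five from -3.5 kcal/mol to -2.6 kcal/mol. Taking 3.0 kcal/mol off the electronic barrier of each of these reactions gave the one with zero-point energy to within 0.5 kcal/mol in at least four cases in five: the margin to keep. Here: 52.3 kcal/mol less 3.0 kcal/mol leaves 49.3 kcal/mol, against 49.1 kcal/mol computed: 0.2 kcal/mol apart, inside the margin. With the geometries unchanged, a better level, ωB97M-V/def2-TZVP, gives this step an electronic barrier of 59.9 kcal/mol.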